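A: Read the reactant `C/N=[C:5](\N)[C:2](C)(C)[C-:9]=[NH2+:1]` as drawn. C9 carries a formal negative charge and a double bond to N1, which carries the formal positive charge and two hydrogens. Its only carbon neighbour is C2, a quaternary carbon with two methyl groups and C5. C5 is the amidine carbon, with a methylimino nitrogen and an amino group on it.

B: And the product?

A: `C/N=[C:5](\N)[C:9]([NH2:1])=[C:2](C)C`. The formal charges are gone. The amidine carbon sits on C9, the two methyl groups remain on C2.

B: So which bonds change between the two drawings?

A: C5-C9 forms and C5-C2 breaks. C9-N1 drops to a single bond, and C9-C2 rises to a double bond. The three carbons C5, C2 and C9 make up a three-membered ring at the transition state.

B: What would one say from the structures alone?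

A: The forecaster pictured the reactant as a singlet aminocarbene and the step as a shift of the amidine carbon onto the carbene centre. It reasoned that the pi system of the migrating carbon should help the shift. The forecaster argued that donation from nitrogen into the accepting orbital of C9 should work against it, so the barrier was expected to be intermediate in size. The forecaster thought the product would lie much lower in energy, so the saddle point should come early. It reasoned that the bridging shape would force both distances to be long, and that the forming contact would be the longer one. By change in bond order, the forecaster expected the breaking bond to be ahead of the forming bond.

B: Then the geometry. How does C5 sit between its two partners?

A: The calculation gives 1.73 Å for C5-C9 and 1.79 Å for C5-C2 at the transition state.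

B: Against the forecast?

A: For the forming bond, the forecast of 2.05 Å for C5-C9 was 0.32 Å too long. For the breaking bond, the forecast of 1.95 Å for C5-C2 was 0.16 Å too long. The guess that the forming contact would be the longer one did not hold.

B: Distances are one gauge. What about bond orders, and how are they defined?

A: Here bond orders are Wiberg bond orders in the IAO basis and charges are IAO charges, at B3LYP-D3(BJ)/def2-SVP on the data set's geometries. The bridge shows a bond order of 0.58 for C5-C9 at the transition state and a bond order of 0.54 for C5-C2.

B: As shares of each bond's change?

A: In those terms, C5-C9 stands at 57% of its change in bond order, and C5-C2 stands at 44% of its change in bond order. On the comparison of the two: the blind forecast that C5-C2 would be further along than C5-C9 at the transition state has the numbers leaning against it: they put C5-C9 ahead, though not by enough on every measure for a firm call.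

B: And the two bonds flanking the bridge?

A: The calculation gives a bond order of 1.33 for C9-N1 at the transition state and a bond order of 1.24 for C9-C2.

B: Where does the saddle point stand between the two sides?

A: The calculation finds that on average the two forming and breaking bonds stand at 51% of their change in bond order, and the saddle point is central.

B: Now energies. What is the convention?

A: In what follows, barriers are counted from the reactant as the data set optimised it on its own; unless something else is named they are given in electronic energy, in the gas phase, at B3LYP-D3/TZVP. The RGD1 data set gives the energies, at B3LYP-D3/TZVP; ours, on the set's geometries, are the bond orders and charges, at B3LYP-D3(BJ)/def2-SVP; the set assigned the saddle point to this reaction with a trained classifier, and it reports no path followed from it at a DFT level.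

B: How high is the barrier?

A: The calculation gives a 30.7 kcal/mol barrier in electronic energy at B3LYP-D3/TZVP in the gas phase (above the reactant as the data set optimised it on its own). On that number, the blind forecast of 22.0 kcal/mol for the barrier in electronic energy at B3LYP-D3/TZVP in the gas phase (above the reactant as the data set optimised it on its own) was 8.7 kcal/mol too low.

B: How do the two sides compare?

A: The calculation gives a -33.8 kcal/mol reaction energy in electronic energy at B3LYP-D3/TZVP in the gas phase (between the molecules of the two sides, each as the data set optimised it on its own).

B: And the way back?

A: For the back reaction the calculation gives a reverse barrier of 64.5 kcal/mol in electronic energy at B3LYP-D3/TZVP in the gas phase (above the product as the data set optimised it on its own).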